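Let us put the step on the board: `COC(OC)c1cc[c:1](-[c:3]2[n:6][o:9][c:2](=O)[o:4]2)cc1>>COC(OC)c1cc[c:1]([N:6]=[C:3]=[O:4])cc1.O=[C:2]=[O:9]`.

On first sight of these structures the forecaster thought that the five-membered ring should shed carbon dioxide while the aryl group should slide from C3 over to N6.

The step drawn here, read from left to right, is a loss of carbon dioxide from a dioxazolone to an isocyanate (the Lossen type).

We can read the drawing together. In the reactant, C3, N6, O9, C2 and O4 make up a five-membered ring, and C2 carries a carbonyl oxygen outside that ring. C1 is the aryl carbon bonded to C3, and a dimethoxymethyl group sits para to it on the benzene ring. On the right of the arrow, N6 is bonded to C1 and to C3, and C3 is the central carbon of the isocyanate, with O4 as its oxygen. C2 leaves with O9 and the carbonyl oxygen as carbon dioxide. So C1-N6 forms, while C1-C3, N6-O9 and C2-O4 break.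

What might the transition state look like from here? The forecaster reasoned that N6-O9 should be the weakest link in the ring. It expected the adjacent carbonate-like carbon to weaken that bond further. The forecaster thought that this bond should be the most advanced change at the transition state, stretched well beyond a normal bond without being fully broken. The forecaster assumed that the aryl migration would trail the nitrogen-oxygen cleavage, so it expected C1-C3 to stretch only modestly. For the barrier, the forecaster judged that the cost of breaking bonds would be balanced against the relief from losing carbon dioxide and the participation of the aryl group. The forecaster concluded that one bond far along and two others partly developed would make the transition state central overall.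

Now to the calculation, one bond at a time. We begin at the ring's nitrogen-oxygen bond, with N6-O9 measuring 1.41 Å at the reactant end of the path. The calculation then has N6-O9 measuring 1.95 Å at the transition state. The forecast of 1.85 Å for N6-O9 was 0.10 Å too short, which counts as a hit.

We move across to the link between the ring and the aryl group, with C1-C3 measuring 1.46 Å at the reactant end of the path. The computed saddle geometry holds C1-C3 measuring 1.53 Å at the transition state. The forecast of 1.62 Å for C1-C3 was 0.09 Å too long, which counts as a hit.

Two bonds remain on our list. The carbon-oxygen bond on the far side of the ring starts with C2-O4 measuring 1.38 Å at the reactant end of the path and reaches C2-O4 measuring 2.07 Å at the transition state. The new bond to the aryl carbon ends with C1-N6 measuring 1.39 Å at the product end of the path, and on its way the path passes through C1-N6 measuring 2.14 Å at the transition state.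

Let us write the energies beside the drawing. The level is ωB97M-V/def2-TZVP//B3LYP-D3(BJ)/def2-SVP in the gas phase and the energies are given in electronic energy, unless something else is named; a barrier is counted from the reactant at its lowest located minimum. Across the step the calculation arrives at a reaction energy of -37.8 kcal/mol in electronic energy between the separate, relaxed molecules of the two sides at ωB97M-V/def2-TZVP//B3LYP-D3(BJ)/def2-SVP in the gas phase. The climb comes out as a 44.9 kcal/mol barrier in electronic energy above the reactant at its lowest located minimum at ωB97M-V/def2-TZVP//B3LYP-D3(BJ)/def2-SVP in the gas phase. The blind forecast of 33.0 kcal/mol for the barrier in electronic energy above the reactant at its lowest located minimum at ωB97M-V/def2-TZVP//B3LYP-D3(BJ)/def2-SVP in the gas phase was 11.9 kcal/mol too low.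

We turn to the bonding in the saddle structure itself. The charges are IAO charges and the bond orders are of Wiberg's kind, in the IAO basis, at B3LYP-D3(BJ)/def2-SVP. Around the ring we read an N6-O9 bond order of 0.34 at the transition state and a C2-O4 bond order of 0.23. The aryl carbon has a C1-C3 bond order of 0.84 and a C1-N6 bond order of 0.18. The board also carries a C3-O4 bond order of 1.48 and an O9-C2 bond order of 1.66.

Let us also mark two oxygen atoms on the board. For the oxygen that stays with the isocyanate we have O4 with a charge of -0.30 e at the reactant end of the path and then O4 with a charge of -0.46 e at the transition state. For the oxygen that leaves with C2 we have O9 with a charge of -0.21 e at the reactant end of the path and then O9 with a charge of -0.31 e at the transition state.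

How far has each change come? N6-O9 has made 66% of its change in bond order, and C2-O4 has made 77% of its change in bond order. The forecast that N6-O9 would be the most advanced change does not hold: C2-O4 is further along. C1-N6 has made 16% of its change in bond order, and C1-C3 has made 21% of its change in bond order. On average the four forming and breaking bonds stand at 45% of their change in bond order. The blind forecast that the transition state would be central holds: the transition state is central.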